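Let us put the step on the board: `COC(=O)[C@@:4]12[C@H]([N+](=O)[O-])C[C@@H:6]([CH:5]=[CH:1]1)[O:9][C:3]2=O>>COC(=O)[C:4]1=[CH:1][CH:5]=[CH:6]C[C@H]1[N+](=O)[O-].O=[C:3]=[O:9]`. The forecaster pictured one transition state for it, with both bonds stretched and neither of them gone.

The step drawn here, read from left to right, is a retro-Diels-Alder loss of carbon dioxide from the bicyclic adduct of a 2-pyrone and an alkene.

Let us read the drawing slowly. C4 carries the ester group and is bonded to C1, to C3 and to the carbon that bears the nitro group. C3 is the lactone carbonyl carbon, and O9 links it to C6, so the lactone bridge spans C4 and C6. The six-membered ring runs from C4 through the nitro-bearing carbon and a methylene group to C6, then back through C5 and C1, which share the one double bond of that ring. Two bonds break, C4-C3 and C6-O9. C3 and O9 leave as carbon dioxide, with O9-C3 rising to a double bond. In the ring, C4-C1 and C5-C6 each rise to a double bond and C1-C5 drops to a single bond, so the ester group ends up on a ring diene.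

The forecaster reasoned that the ester group on C4 should stabilise whatever develops there as C4-C3 lengthens. The forecaster judged C6-O9 to be the weaker bond by nature, but it thought the centre left at C6 would have no extra stabilisation. It expected C4-C3 to be the longer of the two at the transition state.

The height of the climb needs a different set of arguments. The nitro group next to C4 should withdraw electrons and mildly raise the barrier. The conjugation of the new diene with the ester should lower it. The forecaster thought the gain in entropy from releasing a small molecule would help the free energy, but it reasoned that the electronic reorganisation would weigh against that help. From these arguments the forecaster inferred one figure for the barrier. The forecaster concluded that the transition state would be central since both bonds should be partly broken and the diene should not yet be planar.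

Now we turn to the calculation, and we begin with the geometry. The carbon-carbon bond of the bridge starts with C4-C3 at 1.55 Å at the reactant end of the path. The optimised saddle point has C4-C3 at 1.91 Å at the transition state. The forecast of 2.25 Å for C4-C3 came out 0.34 Å too long. The carbon-oxygen bond of the bridge starts with C6-O9 at 1.45 Å at the reactant end of the path. We then find C6-O9 at 2.04 Å at the transition state. On the carbon-oxygen side, the forecast of 2.05 Å for C6-O9 came out 0.01 Å too long, which counts as a hit.

What motion carries the molecule across? The saddle point has a single imaginary frequency of 616i cm-1. Of the stretching of the two breaking bonds in the imaginary mode, C4-C3 makes up 67%.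

By bond order is meant the Wiberg bond order in the IAO basis, by charge the IAO charge, at B3LYP-D3(BJ)/def2-SVP. With that on the board, we can ask how far each bond has come. The two breaking bonds show a bond order of 0.49 for C4-C3 at the transition state and a bond order of 0.35 for C6-O9. C4-C3 has made 45% of its change in bond order, and C6-O9 has made 62% of its change in bond order. C6-O9 is further along than C4-C3 at the transition state, with a synchronicity of 0.84 at the transition state. The two breaking bonds have made 53% of their change in bond order on average at the transition state. The blind forecast that the transition state would be central holds: the saddle point is central. Along the path the bonds change in one stage.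

The other bonds of the drawing have their own numbers at this saddle point. Around the ring we find a bond order of 1.23 for C4-C1 at the transition state, a bond order of 1.36 for C5-C6 and a bond order of 1.51 for C1-C5. The departing fragment has a bond order of 1.50 for O9-C3. Its oxygen carries -0.33 e on O9 at the reactant end of the path and then -0.41 e on O9 at the transition state. Its carbon carries 0.52 e on C3 at the reactant end of the path and then 0.55 e on C3 at the transition state.

That brings us to the energies. What follows is free energy (low modes after Grimme, 1 atm) at ωB97M-V/def2-TZVP on geometries from B3LYP-D3(BJ)/def2-SVP in the gas phase wherever nothing else is named, with each barrier counted from the reactant at its lowest located minimum. The step as drawn carries a reaction energy in free energy (low modes after Grimme, 1 atm) between the separate, relaxed molecules of the two sides at ωB97M-V/def2-TZVP//B3LYP-D3(BJ)/def2-SVP in the gas phase that comes to -26.5 kcal/mol. Now we come to the height of the climb. Keeping the structures of the saddle point and of the minima on both sides as B3LYP-D3(BJ)/def2-SVP gave them, the barrier in free energy (low modes after Grimme, 1 atm) above the reactant at its lowest located minimum in the gas phase is 27.1 kcal/mol at B3LYP-D3(BJ)/def2-SVP, 33.4 kcal/mol at M06-2X/6-311+G(d,p), 30.8 kcal/mol at PBE0-D3(BJ)/def2-TZVP, 34.3 kcal/mol at ωB97X-D/def2-SVP and 33.6 kcal/mol at ωB97M-V/def2-TZVP. The blind forecast of 28.0 kcal/mol for the barrier in free energy (low modes after Grimme, 1 atm) above the reactant at its lowest located minimum at ωB97M-V/def2-TZVP//B3LYP-D3(BJ)/def2-SVP in the gas phase came out 5.6 kcal/mol too low.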